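At the reactant end of the path sits the tertiary nitro compound `COC(C[C:8](C)([CH3:5])[N+:3](=[O:9])[O-:4])OC`. The carbon C8 carries the nitro group, two methyl groups and a methylene that runs to a carbon with two methoxy groups. The nitrogen of the nitro group is N3, and its two oxygens are O4 and O9. As drawn, O4 carries the formal negative charge and N3 the formal positive one. One of the methyl carbons on C8 is labelled C5, and one of its three hydrogens is named H5.

The step as drawn is `COC(C[C:8](C)([CH3:5])[N+:3](=[O:9])[O-:4])OC>>COC(C[C:8](C)=[CH2:5])OC.[N:3](=[O:9])[OH:4]`. As drawn, from left to right, this step is a five-centre loss of nitrous acid from a nitroalkane.

Compare the two sides of the arrow. On the right stand the alkene `[CH2:5]=[C:8](C)CC(OC)OC` and nitrous acid `[O:9]=[N:3][OH:4]`. The methoxy groups and the carbon that holds them look the same on both sides. Two bonds break and one forms. C8-N3 breaks, which takes the nitro group off carbon. H5-C5 breaks, which takes a hydrogen off the methyl carbon. H5-O4 forms, which puts that hydrogen on oxygen. C5-C8 rises to a double bond, and that is the alkene on the right. C8 keeps its other methyl group and the methylene chain, and N3 keeps both O4 and O9. I read the drawing as one molecule coming apart into two, with a single hydrogen travelling from carbon to oxygen on the way.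

Now for numbers. The setting, unless another is named: electronic energy, B3LYP-D3(BJ)/def2-SVP, the gas phase, with a barrier measured from the minimum at the reactant end of the path. Also, by bond order is meant the Wiberg bond order in the IAO basis.

The bonds to watch are C8-N3, H5-C5 and H5-O4, and for these three, 27% into the stretch of the path in which the bonds change, the electronic energy at B3LYP-D3(BJ)/def2-SVP in the gas phase stands at 17.6 kcal/mol above the minimum at the reactant end of the path; H5-O4 is 2.00 Å long (bond order 0.04), H5-C5 is 1.10 Å long (0.90), C8-N3 is 1.92 Å long (0.59). Next come the same three bonds, C8-N3, H5-C5 and H5-O4, at a second point: 75% into that stretch the energy stands at 40.1 kcal/mol; H5-O4 is 1.46 Å long (bond order 0.23), H5-C5 is 1.19 Å long (0.64), C8-N3 is 2.30 Å long (0.27). The path goes on beyond the point at 75% of that stretch: the energy there is still 19.8 kcal/mol above the minimum at the product end of the path. The step as a whole comes with a reaction energy of 20.3 kcal/mol in electronic energy between the minima at the two ends of the path at B3LYP-D3(BJ)/def2-SVP in the gas phase.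

Where on the path does the transition state lie? The transition state is reached at 80% of the stretch of the path in which the bonds change. The path has a single stage.

How high is that transition state? The climb to it comes out as a barrier of 42.4 kcal/mol in electronic energy above the minimum at the reactant end of the path at B3LYP-D3(BJ)/def2-SVP in the gas phase. Right beside that stands a barrier of 44.6 kcal/mol in electronic energy above the minimum at the reactant end of the path at ωB97M-V/def2-TZVP//B3LYP-D3(BJ)/def2-SVP in the gas phase.

How far have the bonds that form and break come at that point? The three forming and breaking bonds have made 63% of their change in bond order at the transition state, on average: by that measure (under 40% early, over 60% late) it is late; where it lies on the way, in per cent of the stretch, is another measure.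

Do H5-C5 and H5-O4 change together or one after the other? Along the path H5-C5 and H5-O4 change together.

And where does C8-N3 stand beside those two? C8-N3 reaches half of its change at 59% of the stretch of the path in which the bonds change, H5-C5 reaches half of its change at 78% of that stretch, and H5-O4 reaches half of its change at 79% of that stretch. C8-N3 is further along than H5-O4 at the transition state, and at the transition state, C8-N3 is further along than H5-C5.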